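The forecaster had the structures in front of it, along with the bonds that change, the level, the medium and the question asked, and it had no number from the calculation. Let us put on the board what it saw. We write the step as `C[C:8](=[O:2])/[CH:6]=[C:9](/c1ccoc1)[CH3:1]>>C/[C:8]([OH:2])=[CH:6]/[C:9](c1ccoc1)=[CH2:1]`.

As drawn, from left to right, this step is a [1,5] sigmatropic shift of hydrogen from a methyl group, cis to the carbonyl group, to the oxygen of an enone or enal, giving a dienol.

We read the drawing from left to right. C9 carries the methyl carbon C1 and a furan ring. C9 is double-bonded to C6, C6 is joined to the carbonyl carbon C8, and C8 bears O2 and a second methyl group. In the dienol on the right, H1 has left C1 and sits on O2. So H1-C1 breaks and H1-O2 forms. Along the chain between them, C1-C9 rises to a double bond, C9-C6 drops to a single bond, C6-C8 rises to a double bond and C8-O2 drops to a single bond. We want three things from this drawing: the height of the barrier, the two bonds to H1 at the saddle point, and the look of that saddle point.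

Take the barrier as the forecaster did. The forecaster reasoned that the carbonyl oxygen was a good hydrogen acceptor. That should keep the barrier beneath that of an all-carbon shift. The forecaster argued that the enone must first reach a planar form with the carbonyl toward the methyl group, and that this would cost free energy. A tight and largely neutral transition state should still keep the barrier high.

Then the look of the saddle point. The forecaster judged the dienol to be less stable than the enone. It reasoned that an endergonic step would place the transition state late. H1 should then stand closer to O2 than to C1. H1-C1 would be stretched well past a normal bond, and H1-O2 should be only moderately longer than a finished hydroxyl bond.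

We turn to the calculation. Here the level is ωB97M-V/def2-TZVP//B3LYP-D3(BJ)/def2-SVP in the gas phase, energies are told in free energy (low modes after Grimme, 1 M) and a barrier is measured from the reactant at its lowest located minimum, save where something else is named. For the passage from enone to dienol, the calculation gives a 27.9 kcal/mol barrier in free energy (low modes after Grimme, 1 M) above the reactant at its lowest located minimum at ωB97M-V/def2-TZVP//B3LYP-D3(BJ)/def2-SVP in the gas phase. The blind forecast of 37.0 kcal/mol for the barrier in free energy (low modes after Grimme, 1 M) above the reactant at its lowest located minimum at ωB97M-V/def2-TZVP//B3LYP-D3(BJ)/def2-SVP in the gas phase was 9.1 kcal/mol too high. At the far end of the path stands a reaction energy of 11.7 kcal/mol in free energy (low modes after Grimme, 1 M) between the reactant and the product, each at its lowest located minimum at ωB97M-V/def2-TZVP//B3LYP-D3(BJ)/def2-SVP in the gas phase.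

Now we go back to the saddle point and look at the hydrogen in flight. The methyl group of the enone has H1-C1 measuring 1.09 Å at the reactant end of the path. The saddle point has H1-C1 measuring 1.40 Å at the transition state. The forecast of 1.40 Å for H1-C1 was exactly right, which counts as a hit. On the oxygen side, the optimised structure has H1-O2 measuring 1.24 Å. The forecast of 1.25 Å for H1-O2 was 0.01 Å too long, which counts as a hit. The dienol ends with H1-O2 measuring 0.97 Å at the product end of the path.

Now for the bonds themselves. The charges are IAO charges and the bond orders are of Wiberg's kind, in the IAO basis, at B3LYP-D3(BJ)/def2-SVP. Around H1 we find an H1-O2 bond order of 0.42 at the transition state and an H1-C1 bond order of 0.43. On the carbon chain we see a C1-C9 bond order of 1.34 and a C9-C6 bond order of 1.34. Toward the oxygen come a C6-C8 bond order of 1.38 and a C8-O2 bond order of 1.40. The saddle point has a synchronicity of 0.96 at the transition state. Along the path the bonds change in one stage, and H1-C1 and H1-O2 are about equally far along at the transition state. H1-O2 stands at 51% of its change in bond order at the transition state, and H1-C1 stands at 55% of its change in bond order. The two forming and breaking bonds have made 53% of their change in bond order on average. The blind forecast that the transition state would be late does not hold: the saddle point is central.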